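The bond to be made in `C[C:9](=[O:1])[N-:8][N+:7]#[C:4]c1ccco1>>C[c:9]1[o:1][c:4](-c2ccco2)[n:7][n:8]1` is C4-O1, the one new link between atoms. As drawn, from left to right, this step is a ring closure of an N-acyl nitrile imine to a 1,3,4-oxadiazole. The two sides are isomers: one molecule stands on each side, with the same atoms in kind and number. On the left stands an open-chain molecule in which an acetyl group, with C9 as its carbonyl carbon and O1 as its carbonyl oxygen, sits on N8. N8 bears a formal negative charge, and N7 bears a formal positive charge and is triply bonded to C4. At the reacting atoms, C4 carries a furyl group, attached through the furan carbon next to the furan oxygen, and C9 carries a methyl group. On the right stands a neutral molecule built round a five-membered ring of one oxygen, two nitrogen and two carbon atoms. O1 and C4 stand at opposite ends of the open chain, so the new bond C4-O1 closes the ring. No link between atoms is broken, and what has to be given up is bond multiplicity. The product can also be written with localised double bonds in its ring. On that drawing, C9-O1 drops to a single bond and N8-C9 rises to a double bond. C4-N7, triple on the left, drops to a double bond. A reaction energy here is the product side's energy less the reactant side's, taken between the reactant and the product, each at its lowest located minimum; a single level serves throughout, B3LYP-D3(BJ)/def2-SVP in the gas phase, for geometries and harmonic frequencies too; in this class one molecule becomes another; 298.15 K, every species an ideal gas at 1 atm. The electronic reaction energy of this step, -32.0 kcal/mol, becomes -27.6 kcal/mol in free energy: the correction amounts to +4.4 kcal/mol. Of this correction +0.9 kcal/mol is zero-point energy and thermal enthalpy and +3.5 kcal/mol the entropy term. Over all 14,077 computed steps in which one molecule becomes another, whatever their class, none larger than 26 non-hydrogen atoms, the median correction is 0.0 kcal/mol, four in five from -1.7 kcal/mol to +2.8 kcal/mol; so a step of no known class is estimated by its electronic reaction energy unchanged, with 2.8 kcal/mol as the margin. Within the class, over 134 counted steps, the correction has its median at +3.7 kcal/mol; +3.3 kcal/mol to +4.4 kcal/mol holds four of five; the step told here stands at the upper end of that range. The reaction energy in free energy of a further step of this class is estimated by its electronic reaction energy plus 3.7 kcal/mol, the margin being 0.7 kcal/mol, as far as that range reaches from the median; both margins are on the correction between the two kinds of energy, neither on the level's own error. Worked on this step, the rule by the count of molecules keeps -32.0 kcal/mol; computed: -27.6 kcal/mol; 4.4 kcal/mol apart, outside the count's margin of 2.8 kcal/mol. With the class known, -32.0 kcal/mol plus 3.7 kcal/mol comes to -28.3 kcal/mol, which leaves 0.7 kcal/mol to the computed -27.6 kcal/mol, inside the class's margin of 0.7 kcal/mol; here the class's rule comes nearer. B3LYP-D3(BJ)/def2-SVP puts this step's electronic reaction energy too high: on the same geometries ωB97M-V/def2-TZVP gives -41.8 kcal/mol.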